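The step is drawn as `C[C:9](=[CH2:5])[C:7](F)=[CH2:4].COCC[CH:1]=[O:6]>>COCC[C@@H:1]1[CH2:5][C:9](C)=[C:7](F)[CH2:4][O:6]1`. Its reacting atoms in the diene are two methylene ends: C4 is joined to C7, which bears the fluorine, and C5 is joined to C9, which bears a methyl group. In the aldehyde, C1 carries a hydrogen and a two-carbon chain that ends in a methoxy group, and O6 is the carbonyl oxygen. Two bonds form, C5-C1 and C4-O6. C1-O6 drops to a single bond, C5-C9 drops to a single bond, C7-C4 drops to a single bond, and C9-C7 rises to a double bond. The product is a six-membered ring holding O6, with the fluorine on C7, the methyl group on C9 and the chain on C1. The step drawn here, read from left to right, is a hetero-Diels-Alder reaction of a diene with a heterodienophile.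

The forecaster reasoned that neither partner would be strongly activated. It argued that an alkyl chain with a remote ether oxygen could not polarize the carbonyl much. It judged that the methyl group on the diene would donate only weakly. The forecaster thought that the fluorine would donate through its lone pairs and withdraw by induction. It concluded that such a pairing should face a barrier above that of an all-carbon case with an electron-poor dienophile. For the overall energy, the forecaster reasoned that the step would trade two pi bonds for two sigma bonds. It argued that losing the strong carbon-oxygen pi bond should make the step less exothermic than an all-carbon cycloaddition. It expected the step to stay clearly downhill, with the fluorine comfortable on an alkene carbon of the ring.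

The setting, unless another is named: electronic energy, ωB97M-V/def2-TZVP//B3LYP-D3(BJ)/def2-SVP, the gas phase, with a barrier measured from the separated molecules. The climb to the saddle point comes out as a 29.4 kcal/mol barrier above the separated molecules, in electronic energy at ωB97M-V/def2-TZVP//B3LYP-D3(BJ)/def2-SVP in the gas phase. The blind forecast of 27.0 kcal/mol for the barrier in electronic energy above the separated molecules at ωB97M-V/def2-TZVP//B3LYP-D3(BJ)/def2-SVP in the gas phase was 2.4 kcal/mol too low.

Turning to the method, keeping the structures of the saddle point and of the minima on both sides as B3LYP-D3(BJ)/def2-SVP gave them, the barrier in electronic energy above the separated molecules in the gas phase is 23.9 kcal/mol at B3LYP-D3(BJ)/def2-SVP, 22.8 kcal/mol at B3LYP-D3(BJ)/6-31G(d), 21.9 kcal/mol at PBE0-D3(BJ)/def2-SVP, 28.3 kcal/mol at ωB97X-D/6-311+G(d,p) and 29.4 kcal/mol at ωB97M-V/def2-TZVP. With only the basis set exchanged, set against B3LYP-D3(BJ)/def2-SVP, B3LYP-D3(BJ)/6-31G(d)//B3LYP-D3(BJ)/def2-SVP lowers the barrier, counted from the separated molecules, by 1.1 kcal/mol; both barriers are in electronic energy in the gas phase. With only the functional exchanged, set against B3LYP-D3(BJ)/def2-SVP, PBE0-D3(BJ)/def2-SVP//B3LYP-D3(BJ)/def2-SVP lowers the barrier, counted from the separated molecules, by 2.0 kcal/mol; both barriers are in electronic energy in the gas phase. With both exchanged, set against B3LYP-D3(BJ)/def2-SVP, ωB97X-D/6-311+G(d,p)//B3LYP-D3(BJ)/def2-SVP raises the barrier, counted from the separated molecules, by 4.4 kcal/mol; both barriers are in electronic energy in the gas phase.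

Solvent enters last. At B3LYP-D3(BJ)/def2-SVP, in electronic energy, a conductor-like polarizable continuum model of acetonitrile in place of the gas phase moves the barrier, counted from the separated molecules, by 0.4 kcal/mol: the two values count as about the same. On the same footing, at B3LYP-D3(BJ)/def2-SVP, in electronic energy, the SMD (solvation model based on density) continuum model of acetonitrile in place of the gas phase moves the barrier, counted from the separated molecules, by 0.1 kcal/mol: the two values count as about the same. For the second solvent, at B3LYP-D3(BJ)/def2-SVP, in electronic energy, a conductor-like polarizable continuum model of toluene in place of the gas phase moves the barrier, counted from the separated molecules, by 0.2 kcal/mol: the two values count as about the same. Finally, at B3LYP-D3(BJ)/def2-SVP, in electronic energy, the SMD (solvation model based on density) continuum model of toluene in place of the gas phase moves the barrier, counted from the separated molecules, by 0.2 kcal/mol: the two values count as about the same.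

The step ends with a -22.9 kcal/mol reaction energy between the minima at the two ends of the path, in electronic energy at ωB97M-V/def2-TZVP//B3LYP-D3(BJ)/def2-SVP in the gas phase. The same path has a -20.7 kcal/mol reaction energy between the minima at the two ends of the path, in electronic energy at B3LYP-D3(BJ)/def2-SVP in the gas phase. The reaction has a -26.2 kcal/mol reaction energy between the separate, relaxed molecules of the two sides, in electronic energy at ωB97M-V/def2-TZVP//B3LYP-D3(BJ)/def2-SVP in the gas phase. The blind forecast of -20.0 kcal/mol for the reaction energy in electronic energy between the separate, relaxed molecules of the two sides at ωB97M-V/def2-TZVP//B3LYP-D3(BJ)/def2-SVP in the gas phase was 6.2 kcal/mol too high.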